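Student: I drew this step, `O(c1c(CNc2c3c(cc(F)cc3)[nH]n2)ccc([c:1]1)F)C[CH:4]=[CH2:6]>>n1c(c2c(cc(F)cc2)[nH]1)NCc1c2OC[C@H:4]([CH2:6])[c:1]2c(F)cc1`, and I want to know what it costs to join C1 to C4.

Tutor: Then let us ask one pointed thing: how close do C4 and C1 stand at the transition state, and how high is that point? Begin with the drawing.

As drawn, the step is a closure of a five-membered ring by an aryl radical onto an allyl group.

In the reactant, C1 is the ring carbon with the unpaired electron, and it lies between the carbon bearing fluorine and the carbon bearing the ether oxygen. That oxygen holds a methylene group, and the methylene holds C4, which is doubly bonded to the terminal C6. One bond forms, C4-C1, and none breaks. C6-C4 turns into a single bond, and in the product the unpaired electron stands on C6, outside the new ring. The other ring system, with its own fluorine, is drawn alike on both sides.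

How long is C4-C1 in the transition structure, and what has become of C6-C4 there? The double bond gives us a reference: the computation shows C6-C4 at 1.32 Å at the reactant end. Next comes C4-C1 measuring 2.33 Å at the saddle, with a C6-C4 distance of 1.34 Å at the transition state. The closed ring has C4-C1 at 1.52 Å at the path's product end and C6-C4 measuring 1.48 Å in the path's last minimum.

What remains is the energy. For the energies, gas-phase electronic energy is meant, counted from the reactant-side minimum.

The neural network potential OrbMol v2 produced energies and structures.

How high is the saddle point? The step has a barrier of 2.0 kcal/mol. And where does the step finish? The calculation assigns it a -35.4 kcal/mol reaction energy between the two end minima. A single initial conformer stands behind the barrier. The potential mimics ωB97M-V with def2-TZVPD.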